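`C/[C:9](=[CH:5]/[C:8](c1c(F)c(F)c(F)c(F)c1F)=[O:2])[O:3][CH:1]=O`

Let me see what sits on the reacting atoms. C8 carries the pentafluorophenyl ring and the carbonyl oxygen O2. C9 carries a methyl group and the oxygen O3. C5 links C8 and C9, and a double bond joins C5 to C9. O3 bears the formyl group, whose carbon is C1.

I write the step down: `C/[C:9](=[CH:5]/[C:8](c1c(F)c(F)c(F)c(F)c1F)=[O:2])[O:3][CH:1]=O>>C[C:9](/[CH:5]=[C:8](/c1c(F)c(F)c(F)c(F)c1F)[O:2][CH:1]=O)=[O:3]`.

The step drawn here, read from left to right, is a 1,5-shift of an acyl group between the two oxygens of an enol ester of a 1,3-dicarbonyl compound.

Now I read the bonds off the drawing. O2-C1 forms. O3-C1 breaks. C9-O3 rises to a double bond. O2-C8 drops to a single bond. C8-C5 rises to a double bond. C5-C9 drops to a single bond. So C1 moves from O3 to O2, across the chain through C9, C5 and C8.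

What should this look like? From the structures one would expect C1 to be bound in part to both oxygens at a single saddle. The forecaster pictured one saddle with no stable intermediate behind it. The forecaster argued that the two ends should be close in energy, and that the transition state should sit midway. The forecaster reasoned that O2 would start to bond to C1 before O3-C1 had lengthened much. It argued that O2-C1 should run ahead of O3-C1 at the saddle, since the formyl carbonyl could accept the developing charge. The pentafluorophenyl ring on C8 was thought to weaken O2 as a nucleophile and to add to the barrier.

These stay guesses until I see the energies. Next, the terms I use. Barriers are counted from the minimum at the reactant end of the path; unless something else is named they are given in electronic energy, in the gas phase, at B3LYP-D3(BJ)/def2-SVP. By bond order is meant the Wiberg bond order in the IAO basis, by charge the IAO charge.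

I follow C1 along the path and watch O2-C1 and O3-C1. At 2% of the stretch of the path in which the bonds change the electronic energy at B3LYP-D3(BJ)/def2-SVP in the gas phase is 1.9 kcal/mol above the minimum at the reactant end of the path, with O2-C1 at 2.35 Å (bond order 0.06), O3-C1 at 1.39 Å (0.94).

Where does the transition state lie? The transition state comes at 52% of the stretch of the path in which the bonds change.

At that point I look again at O2-C1 and O3-C1. At 52% of the stretch of the path in which the bonds change the electronic energy at B3LYP-D3(BJ)/def2-SVP in the gas phase is 11.5 kcal/mol above the minimum at the reactant end of the path, with O2-C1 at 1.69 Å (bond order 0.52), O3-C1 at 1.70 Å (0.52).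

How do O2-C1 and O3-C1 compare there? O2-C1 and O3-C1 are about equally far along at the transition state.

On the place of that saddle, the blind forecast that the transition state would be central holds: the two forming and breaking bonds have made 51% of their change in bond order at the transition state, on average: by that measure (under 40% early, over 60% late) it is central; where it lies on the way, in per cent of the stretch, is another measure.

Which moves first, O2-C1 or O3-C1? The blind forecast that O2-C1 would change before O3-C1 along the path does not hold: along the path O2-C1 and O3-C1 change together.

I check the same thing bond by bond. O2-C1 reaches half of its change at 51% of the stretch of the path in which the bonds change; O3-C1 reaches half of its change at 52% of that stretch.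

And how many stages does the path have? The blind forecast that the path would run in one stage holds: the path has a single stage.

How high is the climb? The calculation gives a barrier of 13.2 kcal/mol in electronic energy above the minimum at the reactant end of the path at ωB97M-V/def2-TZVP//B3LYP-D3(BJ)/def2-SVP in the gas phase. Beside it stands a barrier of 11.5 kcal/mol in electronic energy above the minimum at the reactant end of the path at B3LYP-D3(BJ)/def2-SVP in the gas phase. The blind forecast of 30.0 kcal/mol for the barrier in electronic energy above the minimum at the reactant end of the path at B3LYP-D3(BJ)/def2-SVP in the gas phase was 18.5 kcal/mol too high.

The point at 52% of the stretch of the path in which the bonds change is not the path's end: its energy stands 11.7 kcal/mol above the minimum at the product end of the path. The step has a -0.2 kcal/mol reaction energy in electronic energy between the minima at the two ends of the path at B3LYP-D3(BJ)/def2-SVP in the gas phase.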